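The bonds at issue carry the labels of the reaction `C[c:8]1[n:3][n:2][n:4](C(F)(F)F)[n:5]1>>C[C:8]#[N+:5][N-:4]C(F)(F)F.[N:3]#[N:2]`. As drawn, from left to right, this step is a loss of dinitrogen from a 2,5-disubstituted tetrazole to a nitrile imine. Two bonds have to break, C8-N3 and N4-N2, and both belong to the ring. No new pair of atoms is joined anywhere in the step; the two other changes lie in bonds already present, C8-N5 and N2-N3.

The reactant `C[c:8]1[n:3][n:2][n:4](C(F)(F)F)[n:5]1` is a five-membered ring of one carbon atom and four nitrogen atoms, which runs C8, N3, N2, N4, N5 and back to C8. C8 carries a methyl group and N4 carries a trifluoromethyl group, while N3, N2 and N5 carry no substituent. The two substituted ring atoms are not adjacent: N5 stands between them on one side of the ring, N3 and N2 on the other.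

Breaking the ring at two places gives two fragments. One consists of N3 and N2 alone, the two atoms that lay between the breaks. The other is an open chain of C8, N5 and N4, with the methyl group at one end and the trifluoromethyl group at the other.

The products are dinitrogen, `[N:3]#[N:2]`, in which N2-N3 is a triple bond, and the open chain `C[C:8]#[N+:5][N-:4]C(F)(F)F`. New in the chain are the triple bond C8-N5, a formal positive charge on N5 and a formal negative charge on N4, and the chain as a whole is neutral. The methyl and trifluoromethyl groups keep all their own bonds. The structures as drawn show the two ends of the change; they leave open how the breaking of the two ring bonds is timed.

In this class one molecule passes through the saddle point; level, geometries and harmonic frequencies: B3LYP-D3(BJ)/def2-SVP; an ideal gas, 298.15 K, 1 atm; barriers count from the reactant at its lowest located minimum. A Gibbs free energy of activation adds to the electronic barrier the changes in zero-point energy, thermal enthalpy and, times minus the temperature, entropy. In electronic energy 31.4 kcal/mol, in free energy 28.4 kcal/mol: this reaction's correction comes to -3.0 kcal/mol. By itself the entropy term is -0.3 kcal/mol: on one molecule's way to the saddle point, translation and nearly all rotation stay as they were. Four in five of 197 counted reactions of the class show a correction from -5.0 kcal/mol to -4.1 kcal/mol, median -4.7 kcal/mol; here it lies over that range. What to try on a further reaction of the class: take off 4.7 kcal/mol, allow a margin of 0.6 kcal/mol; at least four cases in five stayed inside that. For this reaction the median correction gives 26.7 kcal/mol, the computed barrier 28.4 kcal/mol: a gap of 1.7 kcal/mol, outside the margin.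

How often such an estimate holds was counted on some computed cases of the class; for further cases it may hold less often.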